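Question: for the step `O=C1O[C@@H]2[C@H]([C@@H]1CO)[C@H](CO)C(=C2)C[OH:4].CN(C)c1cc[n+:7](cc1)[C:8](C)=O.C([O-:3])(=O)C(C)C>>OC[C@H]1[C@H]2[C@H](C=C([C@H]2CO)C[O:4][C:8](C)=O)OC1=O.O=C([OH:3])C(C)C.c1(cc[n:7]cc1)N(C)C`, which bonds change, what do they look like at the saddle point, and how high does the barrier lie?

Answer: O4-C8 forms and H4-O3 forms, while C8-N7 breaks and O4-H4 breaks. What happens here is an acyl transfer from an acyl pyridinium ion to an alcohol, with a carboxylate taking the proton.

The structures show what sits at each of these atoms. O4 is the hydroxyl oxygen of the hydroxymethyl group on an alkene carbon of the substrate, and H4 is its hydrogen. The substrate holds two fused five-membered rings, one of them a cyclic ester, and two further hydroxymethyl groups that stay unchanged as drawn. C8 is the carbonyl carbon of the acetyl group, bonded to a methyl group, the carbonyl oxygen and N7. N7 is the nitrogen of a six-membered ring and carries the formal positive charge, and a dimethylamino group stands on the ring carbon para to N7. O3 is a carboxylate oxygen of the isobutyrate and carries the formal negative charge. In the product O4 bears the acetyl group, the former H4 sits on O3 and N7 is a neutral ring nitrogen.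

Four distances frame the problem. The two bonds that break measure a C8-N7 distance of 1.46 Å at the start of the path and an O4-H4 distance of 1.04 Å at the path's reactant end. The two new bonds measure an O4-C8 distance of 1.36 Å at the product end and an H4-O3 distance of 0.98 Å at the path's end.

How close is O4 to C8 in the transition structure, where is H4 between O4 and O3, and how much of C8-N7 is left? The optimised structure has O4-C8 measuring 2.20 Å and H4-O3 at 1.07 Å and C8-N7 at 1.50 Å and O4-H4 at 1.41 Å at the transition state.

Distances alone leave open how much bonding each contact carries. Wiberg bond orders come from GFN2-xTB. For the two new bonds, the saddle point has O4-C8 with a bond order of 0.21 at the saddle and H4-O3 with a bond order of 0.62. For the two bonds that break, it has C8-N7 with a bond order of 0.88 and O4-H4 with a bond order of 0.21.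

What remains is the energy. The source of the structures and energies is OrbMol v2, a neural network potential. The potential imitates ωB97M-V/def2-TZVPD. A small network trained on related steps at the potential's target DFT level corrected the electronic energies. In this answer, counting starts at the minimum at the start of the path, with gas-phase electronic energy; at the start of the path the molecules lie together as a single complex.

What is the barrier? The calculation yields a barrier that comes to 3.7 kcal/mol. The barrier starts from a single arrangement and conformer of the partners, and a lower one may exist.

And what is the energy of the step as a whole? The step as drawn has a -18.2 kcal/mol reaction energy, from start to end of the path, where the products stay together as one complex. The electronic energies contain no zero-point energy, and a hydrogen moves in this step. A hydrogen bond that is not drawn joins a hydroxyl hydrogen of the substrate that stays on its atom to O4 at the start and at the transition state. Not drawn is a hydrogen bond at the end, from a hydroxyl hydrogen that stays on its atom to a carbonyl oxygen (two bonds from O3). At the end of this path the pyridine has left the carbon; a shallow tetrahedral adduct on the way is not ruled out at the reference level.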